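Let us put both partners on the board and read off what sits on each reacting atom. The first partner is `COC(=O)[N-:6][N+:8](C)=[CH2:5]`. In it N6 carries the formal negative charge and a methoxycarbonyl group, and its neighbour N8 carries the formal positive charge and a methyl group. C5 is a methylene end, double-bonded to N8. The three atoms C5, N8 and N6 make up the dipole, with N8 as its middle atom. The second partner is `COC(=O)[CH:4]=[CH2:1]`. Here C4 bears a methoxycarbonyl group and its double-bond neighbour C1 is a methylene end. The whole change, as drawn, is `COC(=O)[N-:6][N+:8](C)=[CH2:5].COC(=O)[CH:4]=[CH2:1]>>COC(=O)[N:6]1[N:8](C)[CH2:5][CH2:1][C@H:4]1C(=O)OC`.

As drawn, from left to right, this step is a 1,3-dipolar cycloaddition of an azomethine imine to an alkene.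

We read the drawing bond by bond. C5-C1 forms, and it joins two methylene ends. N6-C4 forms, and it joins two atoms that each bear a methoxycarbonyl group. C5-N8 drops to a single bond, and C1-C4 drops to a single bond. The product `COC(=O)[C@@H]1CCN(C)N1C(=O)OC` holds a five-membered ring with its two nitrogens side by side.

Now we walk the path from the reactant end, and we agree on our terms for the walk: the level is B3LYP-D3(BJ)/def2-SVP in the gas phase, the energies are given in electronic energy and a barrier is counted from the complex of the two partners, unless something else is named. The bond orders are of Wiberg's kind, in the IAO basis.

The atoms to watch are C5, C1, N6 and C4. In the calculation, once 4% of the stretch of the path in which the bonds change lies behind, the electronic energy at B3LYP-D3(BJ)/def2-SVP in the gas phase has come to 2.7 kcal/mol above the complex of the two partners; C5-C1 measures 2.70 Å (bond order 0.09), N6-C4 measures 2.64 Å (0.06).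

Where does the transition state lie? 37% of the stretch of the path in which the bonds change lies before the transition state.

Is that an early or a late transition state? Early or late is judged here by the bond orders: on average the two forming bonds have come 30% of their way at the transition state (early under 40%, late over 60%), which makes it early; the place on the way, in per cent of the stretch, is a second measure.

How high is this saddle point? The calculation finds a barrier that comes to 6.8 kcal/mol in electronic energy above the complex of the two partners at B3LYP-D3(BJ)/def2-SVP in the gas phase. Beside it stands a barrier that comes to 10.8 kcal/mol in electronic energy above the complex of the two partners at ωB97M-V/def2-TZVP//B3LYP-D3(BJ)/def2-SVP in the gas phase. The optimised transition state is endo, with the ester carbonyl group on C4 turned s-cis to the C1-C4 double bond.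

Now for the two new bonds on the board. Do C5-C1 and N6-C4 change together, or one after the other? Along the path C5-C1 changes before N6-C4.

At what point on the path does each of them reach the middle of its change? C5-C1 reaches half of its change at 42% of the stretch of the path in which the bonds change, and N6-C4 reaches half of its change at 65% of that stretch.

The path has a single stage.

We return to C5, C1, N6 and C4 once more. In the computed path, once 100% of the stretch of the path in which the bonds change lies behind, the electronic energy at B3LYP-D3(BJ)/def2-SVP in the gas phase has come to 26.5 kcal/mol below the complex of the two partners; C5-C1 measures 1.55 Å (bond order 0.97), N6-C4 measures 1.60 Å (0.88).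

From the point at 100% of that stretch the energy has 10.5 kcal/mol yet to fall to the minimum at the product end of the path.

The step as a whole carries a reaction energy of -37.0 kcal/mol in electronic energy between the minima at the two ends of the path at B3LYP-D3(BJ)/def2-SVP in the gas phase.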